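The bonds to be made and broken can be read straight from the labels of the drawn reaction: `C1CC1/[CH:7]=[CH:8]/[CH:9]=[CH2:6].O=C/[CH:4]=[CH:1]/Cl>>O=C[C@@H:4]1[C@@H:7](C2CC2)[CH:8]=[CH:9][CH2:6][C@H:1]1Cl`. The step drawn here, read from left to right, is a Diels-Alder reaction. C6-C1 forms and C7-C4 forms, which makes two new bonds on the product side, and no bond between labelled atoms is lost outright. What goes is double-bond character: C1-C4 drops to a single bond, C8-C7 drops to a single bond, C6-C9 drops to a single bond, and C9-C8 rises to a double bond. On the left stand two molecules. The diene `[CH2:6]=[CH:9]/[CH:8]=[CH:7]/C1CC1` is a chain of four carbons running from C7 to C6, with a cyclopropyl group on C7 and a bare methylene end at C6. The dienophile `O=C/[CH:4]=[CH:1]/Cl` is a three-carbon aldehyde, with the formyl group on C4 and a chlorine on C1, drawn trans across their double bond. On the right stands one molecule, the cyclohexene `O=C[C@H:4]1[C@H:1](Cl)[CH2:6][CH:9]=[CH:8][C@@H:7]1C1CC1`, a ring of six carbons. In it C4, with the formyl group, has C7 with the cyclopropyl group on one side and C1 with the chlorine on the other. C1, C4 and C7 are each drawn as a stereocentre carrying one hydrogen, and C6 is a methylene. Reaction energies are differences between the separate, relaxed molecules of the two sides; only the level of the energy changes: the geometries are those of B3LYP-D3(BJ)/def2-SVP; all energies are electronic energies in the gas phase. For this step the calculation gives a reaction energy of -42.0 kcal/mol at M06-2X/def2-TZVP and of -44.9 kcal/mol at ωB97M-V/def2-TZVP, a shift of -2.9 kcal/mol. Within the class, over 4,069 counted steps, the shift has its median at -2.7 kcal/mol; -4.1 kcal/mol to -1.8 kcal/mol holds eight of ten; among those counted, this step lies inside that span. As to a further step of the class, its reaction energy at M06-2X/def2-TZVP less 2.7 kcal/mol stands for the one at ωB97M-V/def2-TZVP; the margin is 1.4 kcal/mol, that span's farthest reach from its median; that margin is on the change of level alone. For this step the rule yields -42.0 kcal/mol less 2.7 kcal/mol, that is -44.7 kcal/mol; the calculation at ωB97M-V/def2-TZVP has -44.9 kcal/mol, a gap of 0.2 kcal/mol, inside the margin.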